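`Cl[C:1]#[N+:4][O-:3].CO[C:9]1=[CH:2]CCCC1`

A chlorine sits on C1 of the nitrile oxide `[O-:3][N+:4]#[C:1]Cl`, next to N4, and N4 carries O3 with its negative charge. In `CO[C:9]1=[CH:2]CCCC1` a methoxy group sits on C9 of a six-membered ring, and C2, its partner across the double bond, bears one hydrogen. Drawn as one line, the step is `Cl[C:1]#[N+:4][O-:3].CO[C:9]1=[CH:2]CCCC1>>CO[C@:9]12CCCC[C@H:2]1[C:1](Cl)=[N:4][O:3]2`. As drawn, from left to right, this step is a 1,3-dipolar cycloaddition of a nitrile oxide to an alkene. Two bonds form, C1-C2 and O3-C9, and a ring of five atoms closes through C1, C2, C9, O3 and N4. C2-C9 drops to a single bond, and C1-N4 drops from a triple to a double bond.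

How high should the climb be? The forecaster reasoned that the methoxy group would push electron density onto C2 and that the chlorine would make C1 more electrophilic. That match should lower the barrier relative to an unactivated alkene. Pyramidalizing both alkene carbons and turning C9 into a quaternary centre should raise it again.

What should the whole step give back? The forecaster reasoned that two pi bonds would be traded for two new sigma bonds and that the dipole would lose its charge separation. Ring fusion and the lost conjugation of the enol ether should take some of that gain back.

What does the calculation say of the climb? What follows is electronic energy at ωB97M-V/def2-TZVP on geometries from B3LYP-D3(BJ)/def2-SVP in the gas phase wherever nothing else is named, with each barrier counted from the separated molecules. The saddle point carries a barrier in electronic energy above the separated molecules at ωB97M-V/def2-TZVP//B3LYP-D3(BJ)/def2-SVP in the gas phase that comes to 10.2 kcal/mol. The blind forecast of 13.0 kcal/mol for the barrier in electronic energy above the separated molecules at ωB97M-V/def2-TZVP//B3LYP-D3(BJ)/def2-SVP in the gas phase was 2.8 kcal/mol too high.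

Does that number change with the kind of energy? Zero-point energy brings a barrier in electronic energy with zero-point energy above the separated molecules at ωB97M-V/def2-TZVP//B3LYP-D3(BJ)/def2-SVP in the gas phase that comes to 10.7 kcal/mol. Enthalpy comes next, with a barrier in enthalpy above the separated molecules at ωB97M-V/def2-TZVP//B3LYP-D3(BJ)/def2-SVP in the gas phase that comes to 10.1 kcal/mol. Free energy then gives a barrier in free energy (harmonic, 1 atm) above the separated molecules at ωB97M-V/def2-TZVP//B3LYP-D3(BJ)/def2-SVP in the gas phase that comes to 24.0 kcal/mol. The treatment of low modes after Grimme gives each vibration an entropy between that of a harmonic oscillator and that of a free rotor, closer to the rotor the softer the vibration, while zero-point energy and enthalpy stay harmonic. Under that treatment the saddle point stands at a barrier in free energy (low modes after Grimme, 1 atm) above the separated molecules at ωB97M-V/def2-TZVP//B3LYP-D3(BJ)/def2-SVP in the gas phase that comes to 23.3 kcal/mol. A switch of standard state gives a barrier in free energy (harmonic, 1 M) above the separated molecules at ωB97M-V/def2-TZVP//B3LYP-D3(BJ)/def2-SVP in the gas phase that comes to 22.1 kcal/mol. The low-mode version of it gives a barrier in free energy (low modes after Grimme, 1 M) above the separated molecules at ωB97M-V/def2-TZVP//B3LYP-D3(BJ)/def2-SVP in the gas phase that comes to 21.4 kcal/mol.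

Where does the count begin? So far it began at the separated molecules. The complex of the two partners offers a second zero, and there the calculation has a barrier in electronic energy above the complex of the two partners at ωB97M-V/def2-TZVP//B3LYP-D3(BJ)/def2-SVP in the gas phase that comes to 12.0 kcal/mol. From that complex also comes a barrier in free energy (low modes after Grimme, 1 atm) above the complex of the two partners at ωB97M-V/def2-TZVP//B3LYP-D3(BJ)/def2-SVP in the gas phase that comes to 13.5 kcal/mol.

How far apart do the two zeros lie? Counted from the complex of the two partners the barrier in electronic energy at B3LYP-D3(BJ)/def2-SVP in the gas phase is 4.1 kcal/mol higher than counted from the separated molecules. One caution: in a basis of this size each partner borrows the other's basis functions once the two are close, which lowers the complex and the transition state by a few kcal/mol against the separated molecules (basis-set superposition).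

Where does the step lead? The path shows a -52.3 kcal/mol reaction energy in electronic energy between the minima at the two ends of the path at B3LYP-D3(BJ)/def2-SVP in the gas phase. It also shows a -63.1 kcal/mol reaction energy in electronic energy between the minima at the two ends of the path at ωB97M-V/def2-TZVP//B3LYP-D3(BJ)/def2-SVP in the gas phase. The two sides give a -64.8 kcal/mol reaction energy in electronic energy between the separate, relaxed molecules of the two sides at ωB97M-V/def2-TZVP//B3LYP-D3(BJ)/def2-SVP in the gas phase. The blind forecast of -40.0 kcal/mol for the reaction energy in electronic energy between the separate, relaxed molecules of the two sides at ωB97M-V/def2-TZVP//B3LYP-D3(BJ)/def2-SVP in the gas phase was 24.8 kcal/mol too high.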